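How far apart do two kinds of energy put the barrier of a step like this one, and what margin do I keep on a further step?

Start from the drawn step, `C[CH2:9][CH:5](N)[CH:3]=O>>C/[CH:9]=[CH:5]\N.O=[CH2:3]`: C3-H9 forms, C9-H9 breaks and C5-C3 breaks. The steps of one class all share one pattern of changing bonds between the same elements; in this step a carbon-hydrogen bond forms, a carbon-carbon bond breaks, a carbon-hydrogen bond breaks and a carbon-carbon single bond becomes a double bond; the members are steps that start from one molecule, taken from two public data sets and computed anew. Of a structure only the changing bonds, and which of them have an atom in common, decide on membership; 10 non-hydrogen atoms is the largest member's size.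

Now look at the atoms. The one molecule on the left, `C[CH2:9][CH:5](N)[CH:3]=O`, is an amino aldehyde with a chain of four carbons: a methyl group, then C9, then C5, then the aldehyde carbon C3. C9 bears the methyl group, H9 and one further hydrogen. C5 bears the amino group and one hydrogen, and it stands between C9 and C3. C3 bears the oxygen, by a double bond, and one hydrogen. The hydrogen that changes partner starts on C9 and ends on C3, and the two atoms that give up a partner, C9 and C5, are neighbours. At the saddle point the reacting atoms C3, C5, C9 and H9 form a ring of four atoms.

Two molecules stand on the right. In the enamine `C/[CH:9]=[CH:5]\N`, C5-C9 rises to a double bond; C5 now bears the amino group and one hydrogen, and C9 the methyl group and one hydrogen. In formaldehyde, `[CH2:3]=O`, C3 now bears the oxygen, the former H9 and its original hydrogen.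

Measured from the minimum at the reactant end of the path, the two barriers share one level, B3LYP-D3(BJ)/def2-SVP, which also gave geometries and harmonic frequencies; the gas counts as ideal, 1 atm, 298.15 K; in this class one molecule passes through the saddle point. A Gibbs free energy of activation adds to the electronic barrier the changes in zero-point energy, thermal enthalpy and, times minus the temperature, entropy. In electronic energy the barrier is 69.3 kcal/mol, in free energy 67.1 kcal/mol: this step's correction comes to -2.2 kcal/mol. Counted over 270 of the class's steps, the correction has a median of -3.1 kcal/mol; the middle four fifths reach from -6.1 kcal/mol to -2.0 kcal/mol; the step told here lies inside that range. Taking 3.1 kcal/mol off the electronic barrier of each of these steps gave the one in free energy to within 3.0 kcal/mol in at least four cases in five: the margin to keep. The rule's answer for this step is 66.2 kcal/mol, the calculated barrier 67.1 kcal/mol; they part by 0.9 kcal/mol: inside the margin.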